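The forecaster thought at once of an alkyl group hopping from a charged nitrogen to the carbanion next door. The structures are these: the reactant `C[CH:1](C)[N@H+:8]1[C:9](=O)C[CH-:2]1` is a four-membered ring in which N8 carries a formal positive charge, one hydrogen and the isopropyl group through C1. Its ring neighbours are the carbonyl carbon C9 on one side and C2, which bears the formal negative charge, on the other. In the product `C[CH:1](C)[CH:2]1C[C:9](=O)[NH:8]1` the isopropyl group stands on C2, both formal charges are gone, and the ring has the same four atoms. So C1-N8 breaks and C2-C1 forms, and the three reacting atoms C1, C2 and N8 make a ring of three at the saddle point.

The forecaster reasoned that the carbanion at C2 has no neighbouring group to steady it, and it reasoned that the carbonyl group hangs on the nitrogen side. To the forecaster this made the reactant a high-energy species, so the step should release a great deal of energy and the barrier should be easy to reach. The forecaster argued that the two methyl groups on C1 would help that carbon bear the loosening of its bond to nitrogen. It reasoned that the small ring would be carried over unchanged and would do nothing to the barrier either way. The forecaster judged that the carbonyl group on N8 would make the nitrogen a better partner to leave from. With a product expected to be so much more stable than the reactant, the forecaster concluded that the transition state would be early. The old bond should then be only moderately stretched, the new one should still be long, and C1 should sit closer to N8 than to C2.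

Now to what the calculation gives, geometry first. The saddle point shows lengths of 1.94 Å for C1-N8 and 2.27 Å for C2-C1 at the transition state. For what follows, charges are IAO charges and bond orders are Wiberg bond orders in the IAO basis, at B3LYP-D3(BJ)/def2-SVP on the data set's geometries. The migrating carbon is found there with partial ties to both ring atoms: the calculation gives C1-N8 with a bond order of 0.45 at the transition state and C2-C1 with a bond order of 0.30. On how far each has come: C1-N8 has made 52% of its change in bond order, and C2-C1 has made 28% of its change in bond order. As for the pair, on average the two forming and breaking bonds stand at 40% of their change in bond order. The amide bond in the ring takes part as well, and the calculation gives N8-C9 with a bond order of 1.07. The charges found on the three reacting atoms are a charge of -0.37 e on C2, a charge of 0.10 e on C1 and a charge of -0.30 e on N8.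

The next question is how high the saddle point stands. A word on conventions: energies are given in electronic energy at B3LYP-D3/TZVP in the gas phase, unless something else is named, and a barrier is counted from the reactant as the data set optimised it on its own. The RGD1 data set reports no path followed from this saddle point at a DFT level; it assigned the saddle point to this reaction with a trained classifier; the energies, at B3LYP-D3/TZVP, are the set's own, and the bond orders and charges are ours, at B3LYP-D3(BJ)/def2-SVP on the set's geometries. The data set lists this step in the opposite direction: the side told here as the reactant is the one that it lists as the product, and the barrier told here is counted from the data set's own energies of the saddle point and of that side. For the shift of the isopropyl group the calculation gives a barrier of 49.4 kcal/mol in electronic energy at B3LYP-D3/TZVP in the gas phase (above the reactant as the data set optimised it on its own). Between the two sides it gives a reaction energy of -70.9 kcal/mol in electronic energy at B3LYP-D3/TZVP in the gas phase (between the molecules of the two sides, each as the data set optimised it on its own). For the way back, the calculation gives a reverse barrier in electronic energy at B3LYP-D3/TZVP in the gas phase (above the product as the data set optimised it on its own) that comes to 120.3 kcal/mol.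

That leaves the verdicts, item by item. On the breaking bond: the blind forecast of 1.92 Å for C1-N8 at the transition state is 0.02 Å shorter than the calculated value and counts as a hit. On the forming bond: the forecast of 2.20 Å for C2-C1 is 0.07 Å shorter than the calculated value and counts as a hit. On the place of the saddle point between the two sides: the blind forecast that the transition state would be early does not hold: this is a central transition state. On the height of the barrier: the blind forecast of 20.0 kcal/mol for the barrier in electronic energy at B3LYP-D3/TZVP in the gas phase (above the reactant as the data set optimised it on its own) lies 29.4 kcal/mol under the calculated value.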